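The forecaster thought at once of a cycloaddition in which both new bonds would close in the same step. Before retelling the rest, the structures, for my own orientation. The labelled reaction is `CC[C:1](C)=[N+:7]=[N-:8].CO[C:5]#[C:6]C>>CC[C@:1]1(C)[N:7]=[N:8][C:5](OC)=[C:6]1C`. For the names used below, partner A is `CC[C:1](C)=[N+:7]=[N-:8]`, which bears C1, N7 and N8, and partner B is `C[C:6]#[C:5]OC`, which bears C5 and C6. Reading off the drawing: C1 carries an ethyl and a methyl group and is tied to N7, which is tied to the terminal N8. In the alkyne, C5 bears the methoxy group and C6 bears a methyl group. C1-C6 forms and N8-C5 forms, and the product is a ring of five atoms made of C1, N7, N8, C5 and C6. C1 ends up with four carbon or nitrogen neighbours and no hydrogen.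

Now the forecast, condensed. The forecaster reasoned that the methoxy group would push electron density from C5 onto C6. C6 was thought to be the nucleophilic carbon of the alkyne, and C5 was thought to be the electrophilic one. The forecaster judged C1 to be the nucleophilic end of the diazo unit, and it thought, probably mistakenly, that N8 would like an electrophilic counterpart, though the terminal nitrogen of a diazo compound is usually itself the electrophilic end. To the forecaster, given its view of N8, the N8 to C5 pairing should work, while the C1 to C6 pairing would bring two nucleophilic centres face to face. It reasoned that this poorer orbital match should push the barrier above that of an unsubstituted parent pair. The forecaster argued that the alkyl groups on C1 and the methyl group on C6 would get in each other's way, which should add to the barrier and stretch C1-C6 at the saddle point. The expected geometry was therefore uneven, with N8-C5 expected to be the tighter contact and C1-C6 the wider one. The forecaster pictured both contacts as beyond bonding range yet inside a van der Waals contact, so it expected a saddle point in the middle region of the path.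

On to the computed path. About its overall form, the path runs in one stage. The reacting atoms form a ring of five atoms at the saddle point. The carbon-carbon contact is where I look next: the optimised structure has a C1-C6 distance of 2.37 Å at the transition state. The forecast of 2.45 Å for C1-C6 is 0.08 Å longer than the calculated value and counts as a hit. For reference, the same pair of atoms ends at a C1-C6 distance of 1.50 Å at the product end of the path.

The nitrogen-carbon contact is the other one to check, and the saddle point shows an N8-C5 distance of 2.37 Å at the transition state. On this second length, the forecast of 2.18 Å for N8-C5 is 0.19 Å shorter than the calculated value. This pair of atoms settles at an N8-C5 distance of 1.42 Å at the product end of the path.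

Lengths are one handle on the saddle point and bond orders are another. A convention to note down: by bond order is meant the Wiberg bond order in the IAO basis, by charge the IAO charge, at B3LYP-D3(BJ)/def2-SVP. For the two new bonds, the bond order of C1-C6 at the transition state, 0.24, and that of N8-C5, 0.22, are about the same. Measured against the product, C1-C6 has covered 24% of the way to its product bond order at the transition state, and N8-C5 has covered 20% of the way to its product bond order. The bonds already present in the partners come with a C1-N7 bond order of 1.32, an N7-N8 bond order of 2.25 and a C6-C5 bond order of 2.41. Averaged, on average the two forming bonds stand at 22% of their change in bond order. Regarding the position along the path, the blind forecast that the transition state would be central does not hold: the transition state is early.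

How does charge move between the two molecules? In the calculation partner A has given up 0.11 e of charge at the transition state, and partner B has taken up 0.11 e of charge at the transition state. The frontier orbitals are worth a line too: the gap from the HOMO of partner A to the LUMO of partner B at B3LYP-D3(BJ)/def2-SVP, 6.8 eV, is larger than the gap from the HOMO of partner B to the LUMO of partner A at B3LYP-D3(BJ)/def2-SVP, 5.1 eV.

Finally the energies. Convention for these notes: unless something else is named, an energy here is an electronic energy at M06-2X/def2-TZVP on geometries from B3LYP-D3(BJ)/def2-SVP in the gas phase, and a barrier is counted from the complex of the two partners. The two ends of the path are separated by a -60.8 kcal/mol reaction energy in electronic energy between the minima at the two ends of the path at M06-2X/def2-TZVP//B3LYP-D3(BJ)/def2-SVP in the gas phase. The climb to the saddle point comes out as a 20.1 kcal/mol barrier in electronic energy above the complex of the two partners at M06-2X/def2-TZVP//B3LYP-D3(BJ)/def2-SVP in the gas phase. The blind forecast of 19.5 kcal/mol for the barrier in electronic energy above the complex of the two partners at M06-2X/def2-TZVP//B3LYP-D3(BJ)/def2-SVP in the gas phase lies 0.6 kcal/mol under the calculated value and counts as a hit.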